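How high is the barrier when the substrate meets the allyl bromide in `c1c(C(=O)N[C@@H]2C[C@H]3CC[N:3](C2)C3)ncc2c1scc2.[CH2:5](C=C)[Br:4]>>C=C[CH2:5][N@+:3]12CC[C@H](C[C@@H](NC(=O)c3cc4sccc4cn3)C1)C2.[Br-:4]`, and how long are the two changing bonds at the saddle point?

The forecaster reasoned that the bridgehead nitrogen N3 would attack C5 from behind and expel bromide. It reasoned that the rings would tie back the three substituents of N3 and leave its lone pair exposed and strongly basic. It expected the approach to C5 to be open. The forecaster judged that the pi system of the vinyl group would stabilise the transition state compared with a simple alkyl bromide. The forecaster thought that the main penalty would lie in two neutral partners building a charge-separated ion pair, and that this would make the transition state late. It expected the good leaving group and the strong amine donor to offset part of that penalty.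

For the geometry, the forecaster expected the late transition state to stretch the carbon-bromine bond well beyond its normal length. The forecaster expected N3-C5 to be fairly short there, but clearly longer than a finished ammonium bond. It reasoned that the allylic stabilisation and the good leaving group would keep the transition state from being any later.

Now let us set the calculation beside that reasoning, one item at a time.

As drawn, the step is an SN2 attack on an alkyl halide by a tertiary amine.

The neural network potential OrbMol v2 yielded the geometries and energies.

Now the energies: the measure is gas-phase free energy (Grimme's treatment of low modes, at 298 K and 1 atm), from the partners' complex, except where stated. The computation finds a 25.5 kcal/mol barrier; the blind forecast of 16.0 kcal/mol for the barrier proved 9.5 kcal/mol too low. The path was traced from one initial conformer.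

How far have the two bonds changed at the saddle point? Charges and Wiberg bond orders stem from GFN2-xTB. The transition state shows a bond order of 0.35 for N3-C5 at the transition state and a bond order of 0.46 for C5-Br4.

Let us take the lengths next, bond by bond, beginning with the bond to bromine. The optimised reactant has a C5-Br4 length of 1.96 Å at the path's reactant end, and the saddle point shows a C5-Br4 distance of 2.54 Å at the transition state. The guess of 2.50 Å for C5-Br4 ended up 0.04 Å too short.

Now the new bond to nitrogen. The computed product has N3-C5 measuring 1.51 Å at the product end, and the saddle point shows N3-C5 measuring 1.97 Å at the transition state. The forecast of 2.08 Å for N3-C5 came out 0.11 Å too long. The potential was fitted to ωB97M-V in def2-TZVPD.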